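`[CH4:5].C=NC(=O)[N:1]=[C:6]=O`

Four atoms make up the ring in which the bonds change at the transition state: N1, H5, C5 and C6. Methane, `C`, adds across the double bond between N1 and C6 of its partner. For the (methylideneamino)carbonyl member the labelled reaction is `[CH4:5].C=NC(=O)[N:1]=[C:6]=O>>C=NC(=O)[NH:1][C:6](=O)[CH3:5]`. Two bonds form and one breaks: C5-C6 forms, N1-H5 forms, C5-H5 breaks, and N1-C6 drops to a single bond. The same atoms carry these changes in all four members, and in each of them N1 takes up H5.

What varies is the group bonded to the ring atom N1. It is the (methylideneamino)carbonyl group in `C=NC(=O)[N:1]=[C:6]=O`, the 2-aminopropan-2-yl group in `CC(C)(N)[N:1]=[C:6]=O`, the amino(hydroxy)methyl group in `NC(O)[N:1]=[C:6]=O` and the methoxycarbonyl group in `COC(=O)[N:1]=[C:6]=O`. As drawn, the four fall into two pairs. In the (methylideneamino)carbonyl and methoxycarbonyl members, the atom bonded to N1 is a carbonyl carbon. In the other two it is a saturated carbon that carries an amino group; two methyl groups complete it in the 2-aminopropan-2-yl member, a hydroxy group and a hydrogen in the amino(hydroxy)methyl member.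

Two questions are open. How high is the barrier for each group, and which other quantity changes from member to member along with it?

For the energies that now enter, the level is ωB97M-V/def2-TZVP//B3LYP-D3(BJ)/def2-SVP in the gas phase and the energies are given in electronic energy, unless something else is named; a barrier is counted from the complex of the two partners. Taking one member from each pair, the barrier in electronic energy above the complex of the two partners at ωB97M-V/def2-TZVP//B3LYP-D3(BJ)/def2-SVP in the gas phase for the (methylideneamino)carbonyl member, 69.7 kcal/mol, and that for the 2-aminopropan-2-yl member, 70.5 kcal/mol, are about the same. The remaining two are again one from each pair, and the barrier in electronic energy above the complex of the two partners at ωB97M-V/def2-TZVP//B3LYP-D3(BJ)/def2-SVP in the gas phase for the amino(hydroxy)methyl member, 69.5 kcal/mol, and that for the methoxycarbonyl member, 68.8 kcal/mol, are about the same. The calculation gives a range of 1.7 kcal/mol between the lowest and the highest value of the barrier in electronic energy above the complex of the two partners at ωB97M-V/def2-TZVP//B3LYP-D3(BJ)/def2-SVP in the gas phase in the series.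

Does the reaction energy change from member to member along with the barrier? For the four products, among them `CC(=O)NC(N)O` and `CC(=O)NC(C)(C)N`, in rising order of the reaction energy in electronic energy between the minima at the two ends of the path at ωB97M-V/def2-TZVP//B3LYP-D3(BJ)/def2-SVP in the gas phase: the amino(hydroxy)methyl member, -20.2 kcal/mol; the (methylideneamino)carbonyl member, -16.0 kcal/mol, and the methoxycarbonyl member, -15.8 kcal/mol, about the same; the 2-aminopropan-2-yl member, -14.4 kcal/mol.

The geometry of the saddle point comes next. How long is the new carbon-carbon contact there? In rising order of the length of C5-C6 at the transition state: the (methylideneamino)carbonyl member, 1.94 Å, and the amino(hydroxy)methyl member, 1.94 Å, and the methoxycarbonyl member, 1.94 Å, about the same; the 2-aminopropan-2-yl member, 1.98 Å. H5 passes from C5 to N1 in this step. In the (methylideneamino)carbonyl member the optimised structure has an N1-H5 distance of 1.37 Å at the transition state of the (methylideneamino)carbonyl member and a C5-H5 distance of 1.34 Å. For the 2-aminopropan-2-yl member the calculation has an N1-H5 distance of 1.34 Å at the transition state of the 2-aminopropan-2-yl member and a C5-H5 distance of 1.37 Å.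

How evenly do the bonds change? Bond orders are Wiberg bond orders in the IAO basis, at B3LYP-D3(BJ)/def2-SVP. The pair with a carbonyl carbon on N1 has a synchronicity of 0.87 at the transition state of the (methylideneamino)carbonyl member and a synchronicity of 0.87 at the transition state of the methoxycarbonyl member. The pair with a saturated carbon on N1 has a synchronicity of 0.85 at the transition state of the 2-aminopropan-2-yl member and a synchronicity of 0.86 at the transition state of the amino(hydroxy)methyl member. On average the three forming and breaking bonds stand at 49% of their change in bond order at the transition state of the (methylideneamino)carbonyl member, and on average the three forming and breaking bonds stand at 48% of their change in bond order at the transition state of the amino(hydroxy)methyl member.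

Which bonds stand where within the ring? At the transition state of the (methylideneamino)carbonyl member, N1-H5 is less advanced than C5-H5, and C5-H5 is further along than N1-H5 at the transition state of the methoxycarbonyl member. At the transition state of the 2-aminopropan-2-yl member, C5-C6 and N1-H5 are about equally far along. On the place of the saddle point along the path, the transition state is central in all four members.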